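`CC(C)(C)[C:7](C(=[OH+])/[CH:2]=[CH:4]/F)=[CH2:5]`

A tert-butyl group sits on C7 and a fluorine on C4 in the step drawn as `CC(C)(C)[C:7](C(=[OH+])/[CH:2]=[CH:4]/F)=[CH2:5]>>CC(C)(C)[C+:7]1C(O)=[CH:2][C@@H:4](F)[CH2:5]1`. The step drawn here, read from left to right, is a Nazarov cyclisation.

What is the starting molecule? It is a cation: a ketone protonated on its oxygen, with the formal positive charge on that oxygen. The carbon bearing the oxygen has no label, and it carries two alkenyl arms.

What does each arm hold? On one side stands C7, which bears the tert-butyl group and no hydrogen. Its double bond runs to C5, a terminal methylene carbon with two hydrogens. On the other side stands C2, which bears one hydrogen. Its double bond runs to C4, which bears one hydrogen and the fluorine.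

Where are the two ends of the system? Read along the skeleton, the five carbons run C5, C7, the oxygen-bearing carbon, C2, C4. C5 and C4 are the two ends of this chain, and in the reactant no bond joins them.

Which bonds change? The new bond C5-C4 forms between those two ends. C5-C7 drops to a single bond, and C2-C4 drops to a single bond. Nothing leaves the molecule, and the drawn structures show no bond breaking.

What is new in the product, `CC(C)(C)[C+:7]1[CH2:5][C@H:4](F)[CH:2]=C1O`? A ring of five carbons has closed. C4 is now a stereocentre bearing fluorine and hydrogen, and C5 is a ring methylene. C7 carries the formal positive charge beside its tert-butyl group, and the oxygen is a neutral hydroxyl group on a carbon double-bonded to C2.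

On geometries from B3LYP-D3(BJ)/def2-SVP throughout: electronic energies in the gas phase, with barriers from the reactant at its lowest located minimum. At B3LYP-D3(BJ)/def2-SVP this step's barrier is 16.3 kcal/mol, at B3LYP-D3(BJ)/def2-TZVP 15.4 kcal/mol: a move by -0.9 kcal/mol. The class's own record, 130 steps computed alike: a median move of -0.4 kcal/mol, eight of ten from -1.5 kcal/mol to +0.2 kcal/mol: this step lies inside that span. The class's median move, -0.4 kcal/mol, is small: what counts on a next step of this class computed alike is the allowance: the barrier at B3LYP-D3(BJ)/def2-SVP with the median added came within 1.1 kcal/mol of the barrier at B3LYP-D3(BJ)/def2-TZVP in eight of ten or more of these steps. For this step too the sum came within the allowance: 15.9 kcal/mol, 0.5 kcal/mol from its barrier at B3LYP-D3(BJ)/def2-TZVP; with nothing added the two barriers lie 0.9 kcal/mol apart; this step is itself among the 130 steps counted.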